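How high is the barrier to turning the rings about their connecting bond in each of these molecules? Start from the drawings: case A is `[c:2]12c([Cl:5])c(c(OCC(O)=O)c(Cl)c2o[n:6][c:7]1-[c:3]1[c:8](F)ccc[cH:4]1)Cl`, and case B is `O(C)C(c1cc2[c:16]([n:12](-[c:13]3[c:15](ccc[cH:14]3)F)[n:10]n2)[n:9]c1)=O`. In each the step is the passage of two joined aromatic rings through a common plane. Every bond stays in place along each path, and start and end are drawn alike. Now read the drawings side by side at the moving part. Both carry the same fluorophenyl group on the axis, and in both that group is attached to the azole ring of a fused bicyclic system. In case A the partner is an isoxazole fused to a benzene ring, and the axis C7-C3 joins carbon to carbon. In case B the partner is a triazole fused to a pyridine ring, and the axis N12-C13 joins nitrogen to carbon. The fused systems also part ways one atom further out: C2 is flanked by a ring carbon carrying chlorine Cl5, whereas C16 is flanked by the ring nitrogen N9. Away from the axis, case A carries further chlorines and an oxyacetic acid chain on its benzene ring, and case B carries a methyl ester on its pyridine ring. The neural network potential OrbMol v2 yielded both geometries and energies. Now follow case A along its path, from the starting form over the top and into the final form. Around C7-C3 of case A, N6 is bare, C2 belongs to a fused ring, C4 bears a hydrogen and C8 bears a fluorine. At the top of the barrier C2 of case A faces C4 and N6 faces C8. In the starting form the twist of one ring against the other of case A is about 60°, at the top of the barrier 2°, in the final form about 60°. Where C2 of case A passes C4, the nearest approach is Cl5···H4 at 2.25 Å. The zero is the starting minimum, with gas-phase electronic energy. The calculation gives a barrier of 11.4 kcal/mol for case A. One starting conformer of each molecule was followed. The end minus the start of case A comes to 0.2 kcal/mol, and the two count as level. The potential imitates ωB97M-V/def2-TZVPD. Case B is read in the same order, atom by atom. Of the four atoms beside the axis of case B, C15 bears a fluorine, C14 bears a hydrogen, C16 belongs to a fused ring and N10 is bare. In the flat form of case B C16 lines up with C14, and N10 with C15. The twist about N12-C13 of case B goes from about 55° in the starting form to 0° at the top of the barrier and to about 55° in the final form. At the top of the barrier, where C16 of case B meets C14, N9···H14 is down to 2.21 Å. The same procedure gives a barrier of 3.1 kcal/mol for case B. End minus start of case B is 0.0 kcal/mol, too little to call one the lower. A single saddle point was located for each molecule, and others may exist. With both paths followed to the end, the opening question has its answer. Case A has the higher barrier, 8.3 kcal/mol above that of case B. Between the drawings, the axis atom, the fused partner and the outer groups all change together. These are different molecules, so a gap in barrier need not come from the axis alone.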